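Which bonds have to be made and broken in `C/[N+:6]([CH2-:9])=[CH:1]/[C:2](C)=O.CN(C)[CH:5]=[CH2:7]>>CN(C)[C@H:5]1[CH2:9][N:6](C)[C@H:1]([C:2](C)=O)[CH2:7]1`? The step drawn here, read from left to right, is a 1,3-dipolar cycloaddition of an azomethine ylide to an alkene. Two bonds form, C1-C7 and C9-C5, and none breaks outright, while C7-C5 and N6-C1 each drop to a single bond. What is the ylide? It is an open chain of three atoms, C9, N6 and C1. C9 is a methylene end and carries the formal negative charge. N6 carries the formal positive charge, a methyl group and a double bond to C1. C1 bears one hydrogen and an acetyl group, whose carbonyl carbon is C2 and which ends in a methyl group. And the alkene? It has two carbons: C7 is a methylene end, and C5 bears one hydrogen and the dimethylamino group. What is new in the product? A neutral five-membered ring of one nitrogen and four carbons, in the sequence N6, C1, C7, C5, C9. C1 and C5 are stereocentres in this ring, C1 with its acetyl group and C5 with its dimethylamino group, each beside one hydrogen. Measured from the separated molecules, the two barriers share one level, B3LYP-D3(BJ)/def2-SVP in the gas phase, which also gave geometries and harmonic frequencies; in this class two molecules meet at the saddle point. The energy that vibrations keep at absolute zero, the zero-point energy, differs between starting point and saddle point: that difference is added to the electronic barrier. A barrier of 10.3 kcal/mol with zero-point energy stands beside this step's electronic barrier of 9.3 kcal/mol: the correction is +1.0 kcal/mol. The class is counted over 170 steps: their median correction is +1.5 kcal/mol, and four in five of them fall between +1.1 kcal/mol and +1.9 kcal/mol; the step told here lies under that range. For a further step of the class: its electronic barrier plus 1.5 kcal/mol, margin 0.4 kcal/mol: enough in at least four of five counted steps. The rule's answer for this step is 10.8 kcal/mol, the calculated barrier 10.3 kcal/mol; they part by 0.5 kcal/mol: outside the margin. This step's numbers are for its endo transition state.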